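Student: If I quote a barrier for the addition of `C[CH:9]=[C:7]=O` to `N[C:5](=[O:1])O`, how much does the number depend on the level I name with it?

Tutor: Begin with the ring of atoms in which the bonds change. At the saddle point the reacting atoms C9, C7, O1 and C5 form a ring of four. You can trace it in the labelled reaction, `C[CH:9]=[C:7]=O.N[C:5](O)=[O:1]>>C[CH:9]1[C:7](=O)[O:1][C:5]1(N)O`. In `C[CH:9]=[C:7]=O`, C9 carries the methyl group and is doubly bonded to C7, which holds a second double bond to its own oxygen. In `N[C:5](O)=[O:1]`, C5 bears the amino group and the hydroxyl group and is doubly bonded to O1. Two new bonds are needed to reach `C[CH:9]1[C:7](=O)[O:1][C:5]1(N)O`: C9-C5 forms, and C7-O1 forms. Within each partner, C9-C7 drops to a single bond, and C5-O1 drops to a single bond. The carbonyl oxygen on C7 stays where it is, as do the substituents on C5.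

That is the step as the structures show it. The saddle point and the minima on both sides were optimised at B3LYP-D3(BJ)/def2-SVP in the gas phase, and every other level is a single point on those geometries. Before any energy appears we need a convention: energies are given in electronic energy at B3LYP-D3(BJ)/def2-SVP in the gas phase, unless something else is named, and a barrier is counted from the separated molecules.

Now your question splits into several. What does the dispersion term do to the barrier? Which way does the barrier move, and how far, when the level is changed on the same set of geometries?

Take the dispersion term to begin with: at B3LYP-D3(BJ)/def2-SVP, in electronic energy, the D3(BJ) dispersion term lowers the barrier, counted from the separated molecules, by 5.6 kcal/mol. Next comes a change of level, and the calculation gives a clear shift: in electronic energy in the gas phase, the change from B3LYP-D3(BJ)/def2-SVP to M06-2X/def2-TZVP//B3LYP-D3(BJ)/def2-SVP raises the barrier, counted from the separated molecules, by 4.3 kcal/mol. For the remaining level the calculation gives this result: in electronic energy in the gas phase, the change from B3LYP-D3(BJ)/def2-SVP to ωB97M-V/def2-TZVP//B3LYP-D3(BJ)/def2-SVP raises the barrier, counted from the separated molecules, by 4.1 kcal/mol.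

With the shifts in hand, how high does the barrier itself stand at each level? According to the calculations, the barrier in electronic energy above the separated molecules in the gas phase, always with the saddle point and the minima on both sides as optimised at B3LYP-D3(BJ)/def2-SVP, comes to 31.1 kcal/mol at B3LYP-D3(BJ)/def2-SVP, 36.7 kcal/mol at B3LYP/def2-SVP, 35.4 kcal/mol at M06-2X/def2-TZVP and 35.2 kcal/mol at ωB97M-V/def2-TZVP.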